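I start with the drawn molecules. The ring partner is `C[c:3]1[cH:1][cH:9]c(=O)o[cH:5]1`. A methyl group sits on C3, the ring oxygen sits on C5, and the carbonyl carbon of the lactone sits next to C9. The alkyne in one member is `FC(F)[C:7]#[CH:4]`, with the difluoromethyl group on C7 and a hydrogen on C4. The alkyne in the other member is `CC(C)(C)[C:7]#[CH:4]`, with the tert-butyl group on C7. That is the one change.

Now I write the reaction out: `C[c:3]1[cH:1][cH:9]c(=O)o[cH:5]1.FC(F)[C:7]#[CH:4]>>C[C:3]1=[CH:1][C@@H:9]2C(=O)O[C@H:5]1[C:7](C(F)F)=[CH:4]2`. Two bonds form, C9-C4 and C5-C7. C1-C3 rises to a double bond. C9-C1 drops to a single bond. C3-C5 drops to a single bond. The triple bond C4-C7 drops to a double bond. I note the position: the varied group stands directly on an atom that gains a new bond.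

What would the structures lead one to guess? The forecaster reasoned that the two fluorine atoms would pull electron density out of the alkyne and lower its empty orbital. The forecaster reasoned that C7 would then be open to attack by the oxygen-bearing C5. It thought the compact group would leave the forming C5-C7 bond unhindered. The forecaster expected the opposite from the tert-butyl group, a weak donor that would raise the alkyne's orbitals. The forecaster expected its three methyl groups to press against the diene and the ring oxygen. The forecaster concluded that both effects would point the same way and that the difluoromethyl member should have the lower barrier. It guessed the size of the gap from those two additive effects.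

The level is ωB97M-V/def2-TZVP//B3LYP-D3(BJ)/def2-SVP in the gas phase and the energies are given in electronic energy, unless something else is named; a barrier is counted from the separated molecules. On the order of the pair, the blind forecast that the difluoromethyl member would have the lower barrier holds: the barrier in electronic energy above the separated molecules at ωB97M-V/def2-TZVP//B3LYP-D3(BJ)/def2-SVP in the gas phase for the difluoromethyl member, 19.3 kcal/mol, is lower than that for the tert-butyl member, 23.7 kcal/mol. As for the size of the gap, the blind forecast of 4.0 kcal/mol for the gap by which the difluoromethyl member would lie below the other, both barriers taken in electronic energy above the separated molecules at ωB97M-V/def2-TZVP//B3LYP-D3(BJ)/def2-SVP in the gas phase, came out 0.4 kcal/mol too small, which counts as a hit.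

I carry one figure forward. The barrier in electronic energy above the separated molecules at ωB97M-V/def2-TZVP//B3LYP-D3(BJ)/def2-SVP in the gas phase of the difluoromethyl member lies 4.4 kcal/mol below that of the tert-butyl member.

Now the transition states. I fix my scale for bond progress: the bond orders are of Wiberg's kind, in the IAO basis, at B3LYP-D3(BJ)/def2-SVP. C7 carries the change. The bond to ask about is C5-C7, then C9-C4. I take the difluoromethyl member. C5-C7 and C9-C4 are about equally far along at the transition state of the difluoromethyl member. I turn to the tert-butyl member, and at the transition state of the tert-butyl member, C9-C4 and C5-C7 are about equally far along. Now I set them side by side: the two members are about the same in the mean share of their change in bond order that the two forming bonds have made, the share of its change in bond order that C9-C4 has made, the share of its change in bond order that C5-C7 has made and the synchronicity, all at the transition state. Where on the path do they stand? The transition state is early in both members.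

Where does the step end? The drawn products are `CC1=C[C@H]2C=C(C(F)F)[C@@H]1OC2=O` and `CC1=C[C@@H]2C=C(C(C)(C)C)[C@H]1OC2=O`. The reaction energy in electronic energy between the separate, relaxed molecules of the two sides at ωB97M-V/def2-TZVP//B3LYP-D3(BJ)/def2-SVP in the gas phase for the difluoromethyl member, -46.6 kcal/mol, is lower than that for the tert-butyl member, -41.2 kcal/mol.

My last check is the geometry's own level. The barrier in electronic energy above the separated molecules at B3LYP-D3(BJ)/def2-SVP in the gas phase for the tert-butyl member, 19.7 kcal/mol, is higher than that for the difluoromethyl member, 14.3 kcal/mol.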